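Bonds to sort out in `CS[C:11]1=[CH:1][C@@:7]2(C(F)(F)F)[CH:4]=[CH:5][C@@H:9]1[C:6](=O)[O:8]2>>O=[C:6]=[O:8].CS[c:11]1[cH:9][cH:5][cH:4][c:7](C(F)(F)F)[cH:1]1`: C9-C6 and C7-O8 have to break, and no new atom pair gets joined. The drawn reactant is a six-membered carbon ring spanned by an ester bridge, with a trifluoromethyl group on one bridgehead and a methylthio group on a ring carbon. C6 leaves with O8 as carbon dioxide, and O8-C6 rises to a double bond. The ring stays behind as a benzene ring, and C9-C5 and C4-C7 gain double-bond character. The step drawn here, read from left to right, is a retro-Diels-Alder loss of carbon dioxide from the bicyclic adduct of a 2-pyrone and an alkyne.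

Open points for later me: how high is this step, and which number gets to be called the barrier? What happens to that number as the kind of energy changes? What do other levels make of the same geometries? And where does the step end up?

Convention first: unless something else is named, an energy here is an electronic energy at ωB97M-V/def2-TZVP on geometries from B3LYP-D3(BJ)/def2-SVP in the gas phase, and a barrier is counted from the minimum at the reactant end of the path. On that footing the saddle point stands at a 20.2 kcal/mol barrier in electronic energy above the minimum at the reactant end of the path at ωB97M-V/def2-TZVP//B3LYP-D3(BJ)/def2-SVP in the gas phase.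

Now walk through the kinds of energy, beginning with the vibrational zero point. Including it gives an 18.6 kcal/mol barrier in electronic energy with zero-point energy above the minimum at the reactant end of the path at ωB97M-V/def2-TZVP//B3LYP-D3(BJ)/def2-SVP in the gas phase. On the geometry's own level, going from electronic energy to electronic energy with zero-point energy at B3LYP-D3(BJ)/def2-SVP in the gas phase lowers the barrier, counted from the minimum at the reactant end of the path, by 1.6 kcal/mol.

Next is enthalpy. The enthalpy of activation is the heat content of the saddle point minus that of the reactant minimum at constant pressure. Here the calculation has an 18.8 kcal/mol barrier in enthalpy above the minimum at the reactant end of the path at ωB97M-V/def2-TZVP//B3LYP-D3(BJ)/def2-SVP in the gas phase. For comparison, going from electronic energy to enthalpy at B3LYP-D3(BJ)/def2-SVP in the gas phase lowers the barrier, counted from the minimum at the reactant end of the path, by 1.4 kcal/mol.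

Free energy comes next, in its plain harmonic form, with an 18.3 kcal/mol barrier in free energy (harmonic, 1 atm) above the minimum at the reactant end of the path at ωB97M-V/def2-TZVP//B3LYP-D3(BJ)/def2-SVP in the gas phase. Switching the standard state gives an 18.3 kcal/mol barrier in free energy (harmonic, 1 M) above the minimum at the reactant end of the path at ωB97M-V/def2-TZVP//B3LYP-D3(BJ)/def2-SVP in the gas phase. Again on the geometry's own level, going from electronic energy to free energy (harmonic, 1 atm) at B3LYP-D3(BJ)/def2-SVP in the gas phase lowers the barrier, counted from the minimum at the reactant end of the path, by 1.9 kcal/mol.

Then the treatment of the low modes, where the free energy comes to an 18.4 kcal/mol barrier in free energy (low modes after Grimme, 1 atm) above the minimum at the reactant end of the path at ωB97M-V/def2-TZVP//B3LYP-D3(BJ)/def2-SVP in the gas phase. With the other standard state the entry is an 18.4 kcal/mol barrier in free energy (low modes after Grimme, 1 M) above the minimum at the reactant end of the path at ωB97M-V/def2-TZVP//B3LYP-D3(BJ)/def2-SVP in the gas phase. The matching shift: going from electronic energy to free energy (low modes after Grimme, 1 atm) at B3LYP-D3(BJ)/def2-SVP in the gas phase lowers the barrier, counted from the minimum at the reactant end of the path, by 1.8 kcal/mol.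

Now keep the structures fixed and swap the method. With the saddle point and the minima on both sides kept as optimised at B3LYP-D3(BJ)/def2-SVP, the barrier in electronic energy above the minimum at the reactant end of the path in the gas phase comes to 14.4 kcal/mol at B3LYP-D3(BJ)/def2-SVP, 14.0 kcal/mol at B3LYP/6-31G(d), 20.4 kcal/mol at M06-2X/6-311+G(d,p) and 20.2 kcal/mol at ωB97M-V/def2-TZVP. Two shifts go with that line-up. First, set against B3LYP-D3(BJ)/def2-SVP, B3LYP/6-31G(d)//B3LYP-D3(BJ)/def2-SVP moves the barrier, counted from the minimum at the reactant end of the path, by 0.4 kcal/mol, which counts as about the same, both in electronic energy in the gas phase. Second, set against B3LYP-D3(BJ)/def2-SVP, M06-2X/6-311+G(d,p)//B3LYP-D3(BJ)/def2-SVP raises the barrier, counted from the minimum at the reactant end of the path, by 6.0 kcal/mol, both in electronic energy in the gas phase.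

Last, where the step leads. The step shows a reaction energy of -52.8 kcal/mol in electronic energy between the minima at the two ends of the path at B3LYP-D3(BJ)/def2-SVP in the gas phase. It also shows a reaction energy of -46.5 kcal/mol in electronic energy between the minima at the two ends of the path at ωB97M-V/def2-TZVP//B3LYP-D3(BJ)/def2-SVP in the gas phase.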